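Which bonds are made and broken in the step `C/[C:8]([CH3:5])=[CH:7]/[CH:3]=[N:4]/C(F)(F)F>>C[C:8](=[CH2:5])/[CH:7]=[CH:3]\[NH:4]C(F)(F)F`, and what stands at the reacting atoms on each side?

The bond H5-N4 has to be made and the bond H5-C5 has to be broken. As drawn, from left to right, this step is a [1,5] sigmatropic shift of hydrogen from a methyl group, cis to the imine carbon and facing the lone pair of nitrogen, to the nitrogen of a 1-azadiene, giving a dienamine.

The reactant `CC(C)=C/C=N/C(F)(F)F` is a neutral open chain with double bonds at C8-C7 and C3-N4. Its methyl carbon C5 holds three hydrogens, H5 among them, and its imine nitrogen N4 carries a trifluoromethyl group and a lone pair. C8 carries a second methyl group beside C5. Counted along the chain from C5 to N4, the atoms run C5, C8, C7, C3, N4, five atoms, with H5 bound at one end on the left of the arrow and at the other end on the right.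

The product `[CH2:5]=[C:8](C)/[CH:7]=[CH:3]\[NH:4]C(F)(F)F` is a neutral open chain of the same atoms. N4 now holds the former H5 in a new N-H bond beside its trifluoromethyl group, and C5 is a methylene end with two hydrogens. C5-C8 rises to a double bond. C8-C7 drops to a single bond. C7-C3 rises to a double bond. C3-N4 drops to a single bond. As drawn, C8 and N4 stand cis on the C7-C3 double bond.

A reaction energy here is the product side's energy less the reactant side's, taken between the reactant and the product, each at its lowest located minimum; in this class one molecule becomes another; everything here is at B3LYP-D3(BJ)/def2-SVP in the gas phase, the geometries and harmonic frequencies too. The electronic reaction energy of this step, 4.7 kcal/mol, becomes 5.2 kcal/mol with zero-point energy: the correction amounts to +0.5 kcal/mol. Zero-point energy is what vibrations hold even at absolute zero; the number of molecules stays the same, so no free motion is traded for vibration: the correction comes from vibrations that have grown stiffer or softer. Over 14,077 computed steps of every class in which one molecule becomes another (up to 26 non-hydrogen atoms), the median correction is 0.0 kcal/mol, four in five from -0.9 kcal/mol to +1.8 kcal/mol; for any such step of a class not counted here the electronic reaction energy stands as the estimate; margin 1.8 kcal/mol. The 71 steps counted for this class have their median correction at +0.9 kcal/mol, and four in five of the corrections lie between +0.8 kcal/mol and +1.2 kcal/mol; this step's own correction lies under that range. Knowing the class sharpens the estimate: add 0.9 kcal/mol to the electronic reaction energy of a further step to reach the one with zero-point energy, margin 0.3 kcal/mol, that range's farthest reach from its median; it is the correction's spread that the margin measures: how accurate the reaction energy is at this level is another matter. On this step the coarser rule adds nothing: 4.7 kcal/mol against 5.2 kcal/mol computed, 0.5 kcal/mol apart, inside the coarser rule's margin of 1.8 kcal/mol. With the class's median instead, 4.7 kcal/mol plus 0.9 kcal/mol makes 5.6 kcal/mol, 0.4 kcal/mol away from the computed 5.2 kcal/mol, outside the class's margin of 0.3 kcal/mol; the nearer estimate is the class's.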